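`COC(=O)[C:9]1=[CH:2][CH:7]=[CH:3][CH2:6][S:1]1>>COC(=O)[C:9](/[CH:2]=[CH:7]\[CH:3]=[CH2:6])=[S:1]`

`CC(=O)[C:9]1=[CH:2][CH:7]=[CH:3][CH2:6][S:1]1>>CC(=O)[C:9](/[CH:2]=[CH:7]\[CH:3]=[CH2:6])=[S:1]`

Read from left to right, both reactions drawn here are of one class: each is a six-electron ring opening of a 2H-thiopyran, in which the bond from sulfur to the saturated ring carbon breaks, to an open-chain thiocarbonyl compound with a cis middle double bond.

In the methoxycarbonyl member and in the acetyl member, the same ring atoms take part in the same bond changes. Each reactant is a six-membered ring of one sulfur atom and five carbon atoms. S1 is bonded to C9 and to the methylene carbon C6; C9 carries a double bond to C2, and a second ring double bond joins C7 to C3. One bond breaks, S1-C6, and no bond forms between atoms that were apart. In the same step S1-C9 rises to a double bond, C7-C2 rises to a double bond and C6-C3 rises to a double bond, while C2-C9 drops to a single bond and C3-C7 drops to a single bond. The one group that is changed stands on C9: a methoxycarbonyl group in the methoxycarbonyl member, an acetyl group in the acetyl member, each attached through its carbonyl carbon. C9 is neither end of the breaking bond; it sits next to S1, one of the two atoms of that bond. Each product is an open chain with a thiocarbonyl unit, S1 on C9, and C9 still bears its group; from C9 the chain runs through C2, C7 and C3 and ends at the methylene carbon C6.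

All barriers here come from one level, B3LYP-D3(BJ)/def2-SVP, in the gas phase; the zero of both barriers is the reactant at its lowest located minimum; no structure is optimised anew for the other kind of energy: geometries and harmonic frequencies are those of B3LYP-D3(BJ)/def2-SVP; a gap is called only where it is larger than 1.0 kcal/mol; the free energies are for 298.15 K, each molecule taken as an ideal gas at 1 atm. For the methoxycarbonyl member the barrier in electronic energy is 28.5 kcal/mol, for the acetyl member it is 25.5 kcal/mol; the gap is 3.0 kcal/mol, and the lower barrier is the acetyl member's. In free energy the barrier is 26.8 kcal/mol for the methoxycarbonyl member and 23.9 kcal/mol for the acetyl member, a gap of 2.9 kcal/mol with the acetyl member as the lower. The methoxycarbonyl member's barrier moves by -1.7 kcal/mol from electronic energy to free energy, the acetyl member's by -1.6 kcal/mol; taken as the acetyl member's barrier less the methoxycarbonyl member's, the gap is -3.0 kcal/mol in electronic energy and -2.9 kcal/mol in free energy, a move of 0.1 kcal/mol. For the 263 pairs counted in this class, which 242 reactions make up, 1.6 kcal/mol is the median size of a barrier's move and 0.2 kcal/mol that of a gap's; eight of ten gaps move by 0.7 kcal/mol or less; the order that is called in electronic energy, in 160 pairs, stands in free energy in 150, is turned round in none and is too close to call in 10; this pair is among those counted. Should a further pair of this class come up, the gap in electronic energy stands for the gap in free energy, give or take 0.7 kcal/mol in eight cases of ten; the barriers themselves move at least twice as far: 1.6 kcal/mol in the median against 0.2 kcal/mol; these numbers leave aside how near the harmonic treatment comes to the truth. Worked on this pair: a move of 0.1 kcal/mol, within the 0.7 kcal/mol that eight of ten keep; the order of the two holds, with the acetyl member the lower in electronic energy as in free energy.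

How often such an estimate holds was counted on some computed cases of the class; for further cases it may hold less often.

Outside that comparison, on the same geometries, the more reliable ωB97M-V/def2-TZVP gives electronic barriers of 35.8 kcal/mol for the methoxycarbonyl member and 32.7 kcal/mol for the acetyl member.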